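A: Here is the step: `[RhH:1]<-1(<-[C-]#[O+])(<-[P:3](C2CCCCC2)(C2CCCCC2)C2CCCCC2)(<-[CH2:4]=[CH:5]1Cc1cc(OC)c2c(CN(Cc3ccco3)CO2)c1)<-[C-]#[O+]>>[Rh:1]([C@@H:5]([CH3:4])Cc1cc(c2OCN(Cc2c1)Cc1occc1)OC)(<-[C-]#[O+])(<-[P:3](C1CCCCC1)(C1CCCCC1)C1CCCCC1)<-[C-]#[O+]`. As drawn, C4-H1 forms, and Rh1-H1 and Rh1-C4 break.

B: The change drawn is an insertion of an alkene into a rhodium-hydrogen bond that gives the branched alkyl. The alkene is made of C4 and C5. C4 is the terminal carbon, and C5 carries a methylene arm to a methoxy-bearing arene, fused to a ring holding nitrogen and oxygen, with a furylmethyl group on that nitrogen.

A: In the starting complex Rh1 holds tricyclohexylphosphine and two carbon monoxide ligands. H1 and the side-on alkene complete the set on the metal. At the start the alkene lies across the line from Rh1 to H1, so its turn is part of the climb.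

B: OrbMol v2 (a neural network potential) provided both geometries and energies. A forecaster took up this step ahead of any calculation. It had the drawing, the kind of step and a note on the starting form, and no number.

A: The forecaster read the start as a saturated complex in which the alkene first had to turn, giving up part of the electron density rhodium lent it. It judged that turn affordable, since the two carbonyls already competed for those electrons and left the alkene only moderately held. It then pictured H1 sliding to terminal C4 while C5 stayed on rhodium as a secondary alkyl, which put the substituted carbon and its arm near the large phosphine, and for that it added a surcharge to the modest climb it expected for hydride migration. It took the product for an unsaturated alkyl, perhaps helped by a weak contact from the new methyl group. It reasoned that the strong new carbon-hydrogen and rhodium-carbon bonds roughly offset the lost alkene hold, the lower electron count and the crowding, leaving the step about level, slightly uphill. Last, it pictured a compact saddle point roughly central along the transfer path, with the metal-hydrogen bond stretched only a little and the forming carbon-hydrogen distance still long.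

B: Now the calculation. OrbMol v2 aims to copy ωB97M-V/def2-TZVPD; a small network taught at this level on similar steps corrected the electronic energies. One arrangement of the ligands was computed. Values are gas-phase electronic energy, measured from the starting minimum. The step has an 11.7 kcal/mol barrier. A single initial conformer lies behind the barrier. On the barrier the forecaster offered 12.0 kcal/mol, which is 0.3 kcal/mol too high.

A: Counted from the start, the final form is 8.9 kcal/mol lower. The guess for the end minus the start, 1.0 kcal/mol, was 9.9 kcal/mol too high. Zero-point energy is not part of the electronic energies, and a hydrogen moves in this step.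

B: Turn to the distances. Rh1-H1 is 1.55 Å at the outset and 1.61 Å at the top. The guess for Rh1-H1 in the transition state, 1.66 Å, ended up 0.05 Å too long. C4-H1 passes from 1.65 Å at the top to 1.09 Å at the finish. The forecast of 1.62 Å for C4-H1 at the saddle point turned out 0.03 Å too short.

A: Now the frame around H1. Rh1-C4 measures 2.28 Å at the top, and Rh1-C5 stands at 2.18 Å at the top. At the top C5-C4 reads 1.41 Å; it is 1.39 Å at the outset and 1.53 Å at the finish. The angle Rh1-H1-C4 is 89° at the top. Rh1-P3 is 2.42 Å at the outset and 2.34 Å at the top.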